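`O=C(C(F)(F)F)/[C:4](=[CH:9]/[CH:1]=[CH2:7])[CH:2]=[CH2:8]`

Notes to self, reading the drawing: the one substituent on the reacting carbons sits on C4, and it is a trifluoroacetyl group, a ketone carbonyl with a trifluoromethyl group on its far side. C4 also bears a vinyl arm, made of C2 and the methylene end C8, and it is doubly bonded to C9. C9 carries one hydrogen and is joined to C1, which carries one hydrogen too and is doubly bonded to the other methylene end, C7. Across the double bond between C4 and C9, C1 and C2 are drawn cis. Reading along the chain gives C8, C2, C4, C9, C1, C7: six carbons, three double bonds alternating with two single bonds, an open conjugated triene. The whole step as drawn: `O=C(C(F)(F)F)/[C:4](=[CH:9]/[CH:1]=[CH2:7])[CH:2]=[CH2:8]>>O=C(C(F)(F)F)[C:4]1=[CH:2][CH2:8][CH2:7][CH:1]=[CH:9]1`. As drawn, from left to right, this step is a 6 pi electrocyclic ring closure.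

Now the bonds, label by label. C7-C8 forms, a new carbon-carbon single bond joining the two methylene ends of the chain. C2-C8 drops to a single bond. So do C9-C4 and C7-C1. C4-C2 rises to a double bond, and C1-C9 rises to a double bond. The carbonyl and the three carbon-fluorine bonds of the trifluoroacetyl group appear unchanged on both sides of the arrow.

The product has a six-membered carbon ring holding two double bonds. C7 and C8 are now neighbouring ring methylene groups, and C4 keeps the trifluoroacetyl group as a ring substituent.

Geometries from B3LYP-D3(BJ)/def2-SVP; on them electronic energies in the gas phase, barriers from the reactant at its lowest located minimum. 22.9 kcal/mol at B3LYP-D3(BJ)/def2-SVP, 23.4 kcal/mol at B3LYP-D3(BJ)/def2-TZVP: this step's barrier moves by +0.5 kcal/mol between the two. That move has a median of +0.6 kcal/mol in its class (171 steps computed alike) and runs from +0.1 kcal/mol to +1.0 kcal/mol in eight of ten: this step lies inside that span. The barrier at B3LYP-D3(BJ)/def2-SVP with the class's median added came within 0.5 kcal/mol of the barrier at B3LYP-D3(BJ)/def2-TZVP in eight of ten or more of these steps: allow for as much on a next step of the class. On this step itself 22.9 kcal/mol with the median added gives 23.5 kcal/mol, 0.1 kcal/mol from the 23.4 kcal/mol at B3LYP-D3(BJ)/def2-TZVP: within that allowance.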